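`[CH2:2]1[CH2:3][CH2:4][CH2:7][CH2:6][CH:1]1[O:5]NCCOc1ccc(Cc2ccccc2)cc1`

Both benzene rings, the methylene bridge between them and the chain running out to O5 stay the same on both sides of the step you asked about. Here is the molecule: `[CH2:2]1[CH2:3][CH2:4][CH2:7][CH2:6][CH:1]1[O:5]NCCOc1ccc(Cc2ccccc2)cc1`. No bond forms or breaks: this is a cyclohexane ring leaving its chair. The part that folds is the saturated ring C1-C6-C7-C4-C3-C2. C1 carries a hydrogen and O5, while C2, C3, C4, C7 and C6 are plain methylene carbons with hydrogens alone. A neural network potential named OrbMol v2 provided both geometries and energies. Follow the substituent outward: O5 is bonded to a nitrogen, that nitrogen to an ethylene chain, and the chain to an ether oxygen on a benzene ring, with the second benzene ring hanging from the opposite ring position through the methylene bridge. The whole long arm hangs from C1 alone, through O5. The drawing leaves the shapes open. How does O5 sit on C1 in the chair? The chair is the one in which O5 on C1 is equatorial. Where does the ring go from there? A chair stands at the start and a twist-boat at the end. How deep is the fold at each point? The ring's puckering amplitude moves from 0.57 Å through 0.58 Å at the saddle to 0.76 Å. How much energy does the step cost? Numbers mean gas-phase electronic energy, measured from the starting form. On its way the ring passes over a saddle point 10.9 kcal/mol above the start. The path was followed from a single initial conformer. The end lies 5.6 kcal/mol above the start. The potential was trained to match ωB97M-V in def2-TZVPD. From the twist-boat, the ring faces 5.3 kcal/mol for the reverse step. This is the first leg of a ring inversion; the way on to the other chair was not computed.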